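`FC(F)(F)c1cccc([N:8]=[N+:6]=[N-:1])c1.N#C[C:5](C#N)=[CH2:3]`

Let us start with what is drawn. On the azide, N8 carries a phenyl ring with a trifluoromethyl group in the meta position, N6 stands in the middle, and N1 is the terminal nitrogen with no substituent. On the alkene, C5 carries two cyano groups and C3 is a methylene end. The whole step reads `FC(F)(F)c1cccc([N:8]=[N+:6]=[N-:1])c1.N#C[C:5](C#N)=[CH2:3]>>N#C[C:5]1(C#N)[N:8](c2cccc(C(F)(F)F)c2)[N:6]=[N:1][CH2:3]1`. The step drawn here, read from left to right, is a 1,3-dipolar cycloaddition of an azide to an alkene.

Two bonds form, N8-C5 and N1-C3. In the product, N8, N6, N1, C3 and C5 make up a five-membered ring, with the aryl group on N8 and both cyano groups on C5. On the way there, C5-C3 drops to a single bond, and so does N8-N6. At the saddle point the reacting atoms form a ring of five atoms.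

We locate that saddle point and the minima on both sides by optimisation at B3LYP-D3(BJ)/def2-SVP, and every other level is a single point on those geometries. How high is the saddle point, and how far does that figure differ from level to level? The setting, unless another is named: electronic energy, B3LYP-D3(BJ)/def2-SVP, the gas phase, with a barrier measured from the separated molecules.

We write three lines on the board. The first line, from the optimisation level itself, is a barrier of 11.3 kcal/mol at B3LYP-D3(BJ)/def2-SVP in the gas phase, in electronic energy, above the separated molecules. A single point with another functional on the same basis set supplies the second line, a barrier of 10.5 kcal/mol at PBE0-D3(BJ)/def2-SVP//B3LYP-D3(BJ)/def2-SVP in the gas phase, in electronic energy, above the separated molecules. The third line, with a new functional and a new basis set, is a barrier of 19.7 kcal/mol at ωB97X-D/def2-TZVP//B3LYP-D3(BJ)/def2-SVP in the gas phase, in electronic energy, above the separated molecules.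

Now the far end of the step, the product against the two starting molecules. The optimisation level places it at a reaction energy of -16.0 kcal/mol at B3LYP-D3(BJ)/def2-SVP in the gas phase, in electronic energy, between the separate, relaxed molecules of the two sides. Next on the board comes a reaction energy of -23.5 kcal/mol at PBE0-D3(BJ)/def2-SVP//B3LYP-D3(BJ)/def2-SVP in the gas phase, in electronic energy, between the separate, relaxed molecules of the two sides. The third entry is a reaction energy of -16.5 kcal/mol at ωB97X-D/def2-TZVP//B3LYP-D3(BJ)/def2-SVP in the gas phase, in electronic energy, between the separate, relaxed molecules of the two sides.

Back to the barriers, and how each single-point line stands beside the first. We take the second line. With B3LYP-D3(BJ)/def2-SVP as the reference, PBE0-D3(BJ)/def2-SVP//B3LYP-D3(BJ)/def2-SVP moves the barrier, counted from the separated molecules, by no more than 0.8 kcal/mol, in electronic energy in the gas phase: the two values count as about the same. Then we take the third line, and with B3LYP-D3(BJ)/def2-SVP as the reference, ωB97X-D/def2-TZVP//B3LYP-D3(BJ)/def2-SVP gives a barrier, counted from the separated molecules, that is 8.4 kcal/mol higher, in electronic energy in the gas phase.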